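Question: how does the reaction `CS(=O)(=O)[N:5]=[N+:4]=[N-:6].CC(=O)[C:9]#[CH:7]>>CC(=O)[c:9]1[n:5](S(C)(=O)=O)[n:4][n:6][cH:7]1` run from its reactant end to its product end, and how high is its barrier?

Two bonds have to form, N5-C9 and N6-C7, and no bond between two atoms is broken outright. In `CS(=O)(=O)[N:5]=[N+:4]=[N-:6]`, N5 carries the methylsulfonyl group, N4 is the central nitrogen with the formal positive charge, and N6 is the terminal nitrogen with the formal negative charge. The sulfur of that group holds two oxygens and a methyl group, and its link to the azide runs through N5. In `CC(=O)[C:9]#[CH:7]`, C9 carries the acetyl group and C7 carries the one hydrogen of the alkyne. C9-C7 is drawn as a triple bond and N4-N6 as a double bond, and both of them end up in the new ring. Neither reactant holds a ring. N5 joins C9 and N6 joins C7, so a ring closes. Read round that ring, the atoms run N5, N4, N6, C7, C9 and back to N5. The product `CC(=O)[c:9]1[cH:7][n:6][n:4][n:5]1S(C)(=O)=O` holds a five-membered ring of three nitrogen atoms and two carbon atoms. In it the acetyl group stands on C9, the methylsulfonyl group stands on the neighbouring N5, and C7 keeps its hydrogen.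

As drawn, from left to right, this step is a 1,3-dipolar cycloaddition of an azide to an alkyne.

The path runs in one stage.

Energies and bond orders now enter the account. Unless something else is named, an energy here is an electronic energy at B3LYP-D3(BJ)/def2-SVP in the gas phase and a barrier is counted from the complex of the two partners. The bond orders are of Wiberg's kind, in the IAO basis and the charges are IAO charges.

Where does the transition state lie? The transition state is reached at 33% of the stretch of the path in which the bonds change. The atoms to watch are N5 and C9, and N6 and C7. Once 33% of the stretch of the path in which the bonds change lies behind, the electronic energy at B3LYP-D3(BJ)/def2-SVP in the gas phase has come to 18.8 kcal/mol above the complex of the two partners; N5-C9 measures 2.22 Å (bond order 0.25), N6-C7 measures 2.07 Å (0.36).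

How far have the bond changes come at this transition state? Judged by how far the bond changes have come at the transition state, 24% on average (under 40% early, over 60% late), the transition state is early; the per cent of the stretch says where it lies on the way, which is another measure.

How high is the barrier? In the calculation the climb has a barrier of 18.8 kcal/mol above the complex of the two partners, in electronic energy at B3LYP-D3(BJ)/def2-SVP in the gas phase. Right beside it stands a barrier of 23.7 kcal/mol above the complex of the two partners, in electronic energy at ωB97M-V/def2-TZVP//B3LYP-D3(BJ)/def2-SVP in the gas phase.

The next view along the path turns to N5-C9 and N6-C7 once more. Once 96% of the stretch of the path in which the bonds change lies behind, the electronic energy at B3LYP-D3(BJ)/def2-SVP in the gas phase has come to 41.0 kcal/mol below the complex of the two partners; N5-C9 measures 1.50 Å (bond order 1.10), N6-C7 measures 1.40 Å (1.25).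

From the point at 96% of that stretch the energy has 18.4 kcal/mol yet to fall to the minimum at the product end of the path. The calculation gives a -59.4 kcal/mol reaction energy between the minima at the two ends of the path, in electronic energy at B3LYP-D3(BJ)/def2-SVP in the gas phase.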